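As drawn, the starting material `[CH3:6][C@H:9]1CN[C@H:7]1[C:4]#[N:1]` is a four-membered ring holding one nitrogen. Two neighbouring ring carbons carry the groups that matter. C7 sits next to the ring nitrogen and bears the cyano group, made of C4 and N1. C9, its neighbour in the ring, bears a methyl group, C6, and H6 is one of the hydrogens on that methyl group. The product `[CH2:6]=[CH:9]CN[CH:7]=[C:4]=[NH:1]` is an open chain. To get there, the ring bond C9-C7 breaks, C6-H6 breaks, and N1-H6 forms. Alongside, C6-C9 rises to a double bond, C7-C4 rises to a double bond, and the triple bond C4-N1 drops to a double bond. The atoms H6, C6, C9, C7, C4 and N1 make up a ring of six in the transition state.

What would one expect from these drawings alone? The forecaster reasoned that the hydrogen shift and the cleavage of the ring bond would be coupled in a single cyclic motion, so it expected no intermediate on the way. It thought that the ring bond would be the easy one to loosen, and that the lone pair of the ring nitrogen could help at C7 as that bond stretches. The forecaster judged the cyano nitrogen to be a poor taker of hydrogen, so it expected the hydrogen transfer to be the costly part and to come after the stretching of the ring bond. It reasoned that the opening of the ring would pay back only once the hydrogen has moved, so the transition state should sit near the middle of the path. The forecaster argued that a cyano group as the receiving end would keep the reaction demanding.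

Two conventions are needed for the walk along the path: unless something else is named, an energy here is an electronic energy at B3LYP-D3(BJ)/def2-SVP in the gas phase, and a barrier is counted from the minimum at the reactant end of the path, and bond orders are Wiberg bond orders in the IAO basis.

Starting from the reactant end, the things to watch are the ring bond and the gap between H6 and the cyano nitrogen. According to the calculation, at 26% of the stretch of the path in which the bonds change the electronic energy at B3LYP-D3(BJ)/def2-SVP in the gas phase is 31.4 kcal/mol above the minimum at the reactant end of the path, with N1-H6 at 1.82 Å (bond order 0.07), C6-H6 at 1.10 Å (0.86), C9-C7 at 1.97 Å (0.76).

The next place to look is the top, where H6 stands between its two partners. According to the calculation, at 61% of that stretch the energy is 51.2 kcal/mol, with N1-H6 at 1.31 Å (bond order 0.44), C6-H6 at 1.41 Å (0.42), C9-C7 at 2.24 Å (0.35).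

How high is that top? The calculation gives a barrier of 51.2 kcal/mol in electronic energy above the minimum at the reactant end of the path at B3LYP-D3(BJ)/def2-SVP in the gas phase. On the same geometries it also gives a barrier of 59.2 kcal/mol in electronic energy above the minimum at the reactant end of the path at ωB97M-V/def2-TZVP//B3LYP-D3(BJ)/def2-SVP in the gas phase. Against the path's own figure, the blind forecast of 42.0 kcal/mol for the barrier in electronic energy above the minimum at the reactant end of the path at B3LYP-D3(BJ)/def2-SVP in the gas phase came out 9.2 kcal/mol too low.

On the number of stages: the blind forecast that the path would run in one stage holds: the path runs in one stage. On where the top lies: the forecast that the transition state would be central holds: judged by how far the bond changes have come, the transition state is central. On the sequence of the two breaking bonds: the forecast that C9-C7 would change before C6-H6 along the path has the numbers leaning in its favour: they put C9-C7 ahead, though not by enough on every measure for a firm call.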